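The bonds to make and break can be read from `C[S@:1]([CH2:3][CH:4]=[CH2:2])=[N:6]S(=O)(=O)c1cccc(C#N)c1>>C[S:1][N:6](S(=O)(=O)c1cccc(C#N)c1)[CH2:2][CH:4]=[CH2:3]`: C2-N6 forms and C3-S1 breaks. As drawn, from left to right, this step is a [2,3] rearrangement of an allyl sulfilimine to an N-allyl sulfenamide. What is the reactant, then? You have a sulfur, S1, drawn with a defined configuration, and it bears three groups: a methyl group, the allyl chain through its methylene carbon C3, and a double bond to the nitrogen N6. What does N6 carry beyond that? It carries a sulfonyl group, whose sulfur has two oxygens and is bonded to a benzene ring, and on that ring the cyano group stands meta to the sulfonyl group. Now walk along the allyl chain from S1: C3 is joined to C4, and C4 is joined by a double bond to the methylene end C2. Where do the two atoms of the new bond lie? N6 is a direct neighbour of S1, and C2 is the other end of the chain from S1. And the product? N6 now bears three single bonds, to S1, to the sulfonyl sulfur and to C2. S1 bears the methyl group and N6 and nothing else, with no configuration drawn. C2-C4 drops to a single bond, C4-C3 rises to a double bond, and C3 is the new methylene end. Barriers from the reactant at its lowest located minimum, in electronic energy, in the gas phase, on geometries optimised at B3LYP-D3(BJ)/def2-SVP. Between B3LYP-D3(BJ)/def2-SVP and B3LYP-D3(BJ)/def2-TZVP this step's barrier moves by +4.1 kcal/mol: from 9.4 kcal/mol to 13.5 kcal/mol. In its class, 70 steps computed alike, the same change comes to +3.6 kcal/mol in the median and to between +2.7 kcal/mol and +4.5 kcal/mol in eight of ten: this step lies inside that span. The B3LYP-D3(BJ)/def2-TZVP barrier of a next step computed alike is estimated from its B3LYP-D3(BJ)/def2-SVP barrier by adding the class's median, and 0.9 kcal/mol is the allowance: the sum lay that near in eight of ten or more of the steps counted. This step itself: 9.4 kcal/mol at B3LYP-D3(BJ)/def2-SVP against 13.5 kcal/mol at B3LYP-D3(BJ)/def2-TZVP, 4.1 kcal/mol apart; with the median added 13.0 kcal/mol, 0.5 kcal/mol apart: within the allowance. None of the 70 steps counted is this step.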